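The groups on the reacting atoms can be read from the drawing: `CC/[CH:7]=[N+:5](/C)[CH2-:3].C/[CH:2]=[CH:9]/OC(F)(F)F>>CC[C@H:7]1[N:5](C)[CH2:3][C@H:2](C)[C@H:9]1OC(F)(F)F`. C7 carries an ethyl group and a hydrogen, and N5 carries a methyl group and the formal positive charge. C3 is a methylene end with the formal negative charge. On the alkene, C2 carries a methyl group and C9 a trifluoromethoxy group. Two bonds form, C7-C9 and C3-C2, and a ring of five atoms closes that holds C7, N5, C3, C2 and C9. C7-N5 drops to a single bond, and C9-C2 drops to a single bond. As drawn, from left to right, this step is a 1,3-dipolar cycloaddition of an azomethine ylide to an alkene. The transition state of this path is endo, with the methyl group on the alkene as the reference group.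

How high does the saddle point stand? What becomes of that height when the kind of energy changes, and what becomes of it when the zero moves? Unless something else is named, barriers are counted from the separated molecules and given in electronic energy, in the gas phase, at ωB97M-V/def2-TZVP//B3LYP-D3(BJ)/def2-SVP. For the bare electronic energy, the step has a 3.3 kcal/mol barrier at ωB97M-V/def2-TZVP//B3LYP-D3(BJ)/def2-SVP in the gas phase, in electronic energy, above the separated molecules. Zero-point energy comes next, with a 5.4 kcal/mol barrier at ωB97M-V/def2-TZVP//B3LYP-D3(BJ)/def2-SVP in the gas phase, in electronic energy with zero-point energy, above the separated molecules. Enthalpy then brings a 4.6 kcal/mol barrier at ωB97M-V/def2-TZVP//B3LYP-D3(BJ)/def2-SVP in the gas phase, in enthalpy, above the separated molecules. The free-energy count stands at an 18.8 kcal/mol barrier at ωB97M-V/def2-TZVP//B3LYP-D3(BJ)/def2-SVP in the gas phase, in free energy (harmonic, 1 atm), above the separated molecules. The treatment of low modes after Grimme places the entropy of each vibration between that of a harmonic oscillator and that of a free rotor, closer to the rotor the softer the vibration, while zero-point energy and enthalpy stay harmonic. With this treatment the step shows a 19.5 kcal/mol barrier at ωB97M-V/def2-TZVP//B3LYP-D3(BJ)/def2-SVP in the gas phase, in free energy (low modes after Grimme, 1 atm), above the separated molecules. The standard state is the remaining choice among the kinds of energy. One change of it turns the harmonic count into a 16.9 kcal/mol barrier at ωB97M-V/def2-TZVP//B3LYP-D3(BJ)/def2-SVP in the gas phase, in free energy (harmonic, 1 M), above the separated molecules. The same change turns the Grimme count into a 17.6 kcal/mol barrier at ωB97M-V/def2-TZVP//B3LYP-D3(BJ)/def2-SVP in the gas phase, in free energy (low modes after Grimme, 1 M), above the separated molecules.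

Each of these barriers starts from the separated molecules. The two partners also form a complex, and that minimum at the reactant end of the path is a starting point of its own. From it the step has a 7.7 kcal/mol barrier at ωB97M-V/def2-TZVP//B3LYP-D3(BJ)/def2-SVP in the gas phase, in electronic energy, above the complex of the two partners. The free-energy count from the same minimum is a 12.3 kcal/mol barrier at ωB97M-V/def2-TZVP//B3LYP-D3(BJ)/def2-SVP in the gas phase, in free energy (harmonic, 1 atm), above the complex of the two partners. The Grimme count from there is a 10.8 kcal/mol barrier at ωB97M-V/def2-TZVP//B3LYP-D3(BJ)/def2-SVP in the gas phase, in free energy (low modes after Grimme, 1 atm), above the complex of the two partners. How far apart do the two zeros lie? Counted from the complex of the two partners the barrier in electronic energy at B3LYP-D3(BJ)/def2-SVP in the gas phase is 6.5 kcal/mol higher than counted from the separated molecules. The depth of the complex is no sharp number here: in a double-zeta basis close partners borrow each other's basis functions, and that lowers both the complex and the transition state by a few kcal/mol against the separated molecules.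

Where does the step lead? The step shows a reaction energy of -58.5 kcal/mol at B3LYP-D3(BJ)/def2-SVP in the gas phase, in electronic energy, between the minima at the two ends of the path. The step also shows a reaction energy of -64.6 kcal/mol at ωB97M-V/def2-TZVP//B3LYP-D3(BJ)/def2-SVP in the gas phase, in electronic energy, between the minima at the two ends of the path.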